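I start with what the forecaster could see. It had the two drawn structures, the bonds that change, the level and the medium. It had no number of the calculation. Let me lay out the same view. The reaction is `[Cl-:7].COC(=O)[CH2:8][Br:6]>>COC(=O)[CH2:8][Cl:7].[Br-:6]`. Partner A is `[Cl-:7]`, which bears Cl7, and partner B is `COC(=O)[CH2:8][Br:6]`, which bears Br6 and C8. C8 is a methylene carbon. It stands between Br6 and the carbon of the methyl ester group. Cl7-C8 forms. C8-Br6 breaks. One halide comes in, the other goes out as an anion.

Now the reasoning, step by step. The forecaster pictured an attack of the chloride on C8 from the back side while the bromide would depart along the opposite line. It reasoned that the carbonyl group next to C8 would take up some of the electron density gathering on that carbon, and that this would ease the climb. It reasoned that the methylene carbon would be easy for the incoming ion to reach. The forecaster judged bromide to be a good leaving group. It assumed that in the starting complex the chloride would already stand near C8. From these points it expected a barrier on the low side.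

Then the geometry. The forecaster thought that the exchange of one halide for the other would be close to thermoneutral in a polar medium. It inferred that the two bonds would then be stretched by comparable fractions of their normal lengths at the saddle point. Both guessed lengths should follow from that stretching. For the same reasons it expected a central transition state.

I turn to the optimised structures. I take the forming bond to begin with. The saddle point has Cl7-C8 measuring 2.37 Å at the transition state, against Cl7-C8 measuring 1.82 Å at the product end of the path. On this distance, the blind forecast of 2.30 Å for Cl7-C8 at the transition state was 0.07 Å too short, which counts as a hit. Next the bond to the leaving halide. I find C8-Br6 measuring 1.98 Å at the reactant end of the path, and the saddle point shows C8-Br6 measuring 2.52 Å at the transition state. The forecast of 2.45 Å for C8-Br6 was 0.07 Å too short, which counts as a hit.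

Is this a true saddle point? The vibrational analysis yields a single imaginary frequency of 397i cm-1. Good. I move on.

How far have the bonds come? I need a convention here: by bond order is meant the Wiberg bond order in the IAO basis, by charge the IAO charge, at B3LYP-D3(BJ)/ma-def2-SVP (with p functions on hydrogen). With that fixed, Cl7-C8 has covered 44% of the way to its product bond order at the transition state, and C8-Br6 has covered 56% of the way to its product bond order. Averaged over both, the two forming and breaking bonds have made 50% of their change in bond order on average. As to where the saddle point lies along the path, the blind forecast that the transition state would be central holds: this is a central transition state.

What does reaching this geometry cost each partner? In the calculation, the electronic distortion energy of partner A at B3LYP-D3(BJ)/ma-def2-SVP (with p functions on hydrogen) in a conductor-like polarizable continuum model of acetonitrile, 0.0 kcal/mol, is smaller than that of partner B, 25.2 kcal/mol. Against that cost stands an electronic interaction energy of -13.9 kcal/mol between the two distorted partners at the transition state at B3LYP-D3(BJ)/ma-def2-SVP (with p functions on hydrogen) in a conductor-like polarizable continuum model of acetonitrile.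

Now the height of the climb. The convention goes ahead of it: barriers are counted from the complex of the two partners; the geometries were optimised in that medium too; unless something else is named they are given in electronic energy, in a conductor-like polarizable continuum model of acetonitrile, at ωB97M-V/def2-TZVP//B3LYP-D3(BJ)/ma-def2-SVP (with p functions on hydrogen). How much does the choice of functional matter on fixed geometries? One of the other functionals yields a barrier in electronic energy above the complex of the two partners at PBE0-D3(BJ)/def2-TZVP//B3LYP-D3(BJ)/ma-def2-SVP (with p functions on hydrogen) in a conductor-like polarizable continuum model of acetonitrile that comes to 13.3 kcal/mol. Another one yields a barrier in electronic energy above the complex of the two partners at ωB97X-D/def2-TZVP//B3LYP-D3(BJ)/ma-def2-SVP (with p functions on hydrogen) in a conductor-like polarizable continuum model of acetonitrile that comes to 18.2 kcal/mol. The reference value for this text is a barrier in electronic energy above the complex of the two partners at ωB97M-V/def2-TZVP//B3LYP-D3(BJ)/ma-def2-SVP (with p functions on hydrogen) in a conductor-like polarizable continuum model of acetonitrile that comes to 16.6 kcal/mol. Set against that number, the blind forecast of 10.0 kcal/mol for the barrier in electronic energy above the complex of the two partners at ωB97M-V/def2-TZVP//B3LYP-D3(BJ)/ma-def2-SVP (with p functions on hydrogen) in a conductor-like polarizable continuum model of acetonitrile was 6.6 kcal/mol too low.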